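`C[C@:2]1(c2cccc([N+](=O)[O-])c2)[CH:3]=[CH:4][CH2:9][S:5]1(=O)=O`

A: Two bonds have to break, C2-S5 and C9-S5, in `C[C@:2]1(c2cccc([N+](=O)[O-])c2)[CH:3]=[CH:4][CH2:9][S:5]1(=O)=O>>C/[C:2](c1cccc([N+](=O)[O-])c1)=[CH:3]\[CH:4]=[CH2:9].O=[S:5]=O`.

B: And what has to be made?

A: No bond forms between atoms that were apart as drawn. C2-C3 rises to a double bond, C4-C9 rises to a double bond, and C3-C4 drops to a single bond.

B: What does the ring of the reactant contain?

A: Five atoms as drawn: C2, C3, C4, C9 and S5. C2 carries the methyl group and the nitrophenyl group, and S5 carries its two oxygens.

A: As drawn, from left to right, this step is a cheletropic loss of sulfur dioxide from a 3-sulfolene to a diene.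

B: Where do the structures of this path come from?

A: The saddle point and the minima on both sides were optimised at B3LYP-D3(BJ)/def2-SVP in gas phase. Every other level is a single point on those geometries.

B: Then two things are open. How high does this saddle point stand over the reactant, and how far does that number differ from level to level?

A: Let us take the differences ahead of the barriers themselves. Energies are given in electronic energy at B3LYP-D3(BJ)/def2-SVP in the gas phase, unless something else is named, and a barrier is counted from the reactant at its lowest located minimum.

B: Start with the two levels on the other basis set.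

A: Going from B3LYP-D3(BJ)/def2-SVP to B3LYP/6-31G(d)//B3LYP-D3(BJ)/def2-SVP, in electronic energy in the gas phase, raises the barrier, counted from the reactant at its lowest located minimum, by 1.4 kcal/mol (this shift includes the effect of dropping the dispersion correction). Next, on that same basis set, going from B3LYP-D3(BJ)/def2-SVP to B3LYP-D3(BJ)/6-31G(d)//B3LYP-D3(BJ)/def2-SVP, in electronic energy in the gas phase, raises the barrier, counted from the reactant at its lowest located minimum, by 2.3 kcal/mol.

B: And the two remaining levels?

A: Going from B3LYP-D3(BJ)/def2-SVP to ωB97X-D/def2-SVP//B3LYP-D3(BJ)/def2-SVP, in electronic energy in the gas phase, raises the barrier, counted from the reactant at its lowest located minimum, by 9.5 kcal/mol. For the last of them, going from B3LYP-D3(BJ)/def2-SVP to ωB97M-V/def2-TZVP//B3LYP-D3(BJ)/def2-SVP, in electronic energy in the gas phase, raises the barrier, counted from the reactant at its lowest located minimum, by 14.4 kcal/mol.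

B: Those are differences. What are the barriers, in the same order?

A: The geometry's own level carries a barrier in electronic energy above the reactant at its lowest located minimum at B3LYP-D3(BJ)/def2-SVP in the gas phase that comes to 18.9 kcal/mol. Next stands a barrier in electronic energy above the reactant at its lowest located minimum at B3LYP/6-31G(d)//B3LYP-D3(BJ)/def2-SVP in the gas phase that comes to 20.3 kcal/mol. Beside it the calculation has a barrier in electronic energy above the reactant at its lowest located minimum at B3LYP-D3(BJ)/6-31G(d)//B3LYP-D3(BJ)/def2-SVP in the gas phase that comes to 21.1 kcal/mol.

B: And the last two?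

A: The calculation then has a barrier in electronic energy above the reactant at its lowest located minimum at ωB97X-D/def2-SVP//B3LYP-D3(BJ)/def2-SVP in the gas phase that comes to 28.4 kcal/mol. Last comes a barrier in electronic energy above the reactant at its lowest located minimum at ωB97M-V/def2-TZVP//B3LYP-D3(BJ)/def2-SVP in the gas phase that comes to 33.3 kcal/mol.

B: Now the two sides of the equation. What does the reaction energy come to at each of these levels, in the same order?

A: The geometry's own level carries a 5.9 kcal/mol reaction energy in electronic energy between the separate, relaxed molecules of the two sides at B3LYP-D3(BJ)/def2-SVP in the gas phase. Next stands a -3.1 kcal/mol reaction energy in electronic energy between the separate, relaxed molecules of the two sides at B3LYP/6-31G(d)//B3LYP-D3(BJ)/def2-SVP in the gas phase. Beside it the calculation has a 7.8 kcal/mol reaction energy in electronic energy between the separate, relaxed molecules of the two sides at B3LYP-D3(BJ)/6-31G(d)//B3LYP-D3(BJ)/def2-SVP in the gas phase. Then comes a 9.9 kcal/mol reaction energy in electronic energy between the separate, relaxed molecules of the two sides at ωB97X-D/def2-SVP//B3LYP-D3(BJ)/def2-SVP in the gas phase. Last stands a 14.0 kcal/mol reaction energy in electronic energy between the separate, relaxed molecules of the two sides at ωB97M-V/def2-TZVP//B3LYP-D3(BJ)/def2-SVP in the gas phase.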